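Can you walk me through this reaction from one end of its path to the other?

Gladly, and we will go one structure at a time. At the reactant end of the path stand the two partners, `C/[N+:6]([O-:7])=[CH:1]/C1CC1` and `FC[C:4]#[CH:8]`. Read each one as drawn. In the nitrone, N6 carries a methyl group and O7, with the positive formal charge on N6 and the negative one on O7. N6 is double-bonded to C1, and C1 bears a hydrogen and a cyclopropyl ring of three carbons. In the alkyne, C4 and C8 are joined by a triple bond; C8 is the terminal carbon with its hydrogen, and C4 bears the fluoromethyl group.

The whole change as drawn is `C/[N+:6]([O-:7])=[CH:1]/C1CC1.FC[C:4]#[CH:8]>>C[N:6]1[O:7][CH:8]=[C:4](CF)[C@@H:1]1C1CC1`. The step drawn here, read from left to right, is a 1,3-dipolar cycloaddition of a nitrone to an alkyne.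

Compare the two sides atom by atom. C1-C4 forms, and O7-C8 forms. The product has a ring of five atoms: N6, O7, C8, C4 and C1. On the right, C1-N6 drops to a single bond. C4-C8, a triple bond on the left, is a double bond on the right. N6 and O7 carry no formal charge in the product. The ring keeps the groups: the methyl group on N6, the cyclopropyl ring on C1 and the fluoromethyl group on C4.

Two conventions come next. The setting, unless another is named: electronic energy, B3LYP-D3(BJ)/def2-SVP, the gas phase, with a barrier measured from the complex of the two partners. Also, by bond order is meant the Wiberg bond order in the IAO basis, by charge the IAO charge.

The atoms to watch are the pairs C1, C4 and O7, C8. At 1% of the stretch of the path in which the bonds change, the electronic energy at B3LYP-D3(BJ)/def2-SVP in the gas phase is 5.3 kcal/mol above the complex of the two partners, with C1-C4 at 2.75 Å (bond order 0.05), O7-C8 at 2.44 Å (0.08).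

Where on the path does the transition state lie? The transition state is reached at 41% of the stretch of the path in which the bonds change. The height of that saddle point comes out as a 13.7 kcal/mol barrier above the complex of the two partners, in electronic energy at B3LYP-D3(BJ)/def2-SVP in the gas phase. Beside it stands a 16.5 kcal/mol barrier above the complex of the two partners, in electronic energy at ωB97M-V/def2-TZVP//B3LYP-D3(BJ)/def2-SVP in the gas phase.

How far have the two forming bonds come at that point? At the transition state the two forming bonds stand, on average, at 31% of their change in bond order; under 40% counts as early and over 60% as late, so it is early; the per cent of the stretch measures something else, the place on the way.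

Do O7-C8 and C1-C4 change together, or one after the other? Along the path O7-C8 and C1-C4 change together. Along the path the bonds change in one stage.

Look again at C1-C4 and O7-C8. At 49% of the stretch of the path in which the bonds change, the electronic energy at B3LYP-D3(BJ)/def2-SVP in the gas phase is 12.9 kcal/mol above the complex of the two partners, with C1-C4 at 2.17 Å (bond order 0.38), O7-C8 at 1.94 Å (0.47). The path goes on beyond the point at 49% of that stretch: the energy there is still 55.8 kcal/mol above the minimum at the product end of the path. Across the step the calculation finds a reaction energy of -42.9 kcal/mol between the minima at the two ends of the path, in electronic energy at B3LYP-D3(BJ)/def2-SVP in the gas phase.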